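Start with what hangs on the ring of `CC(=O)c1ccc([C:4]2=[C:9](Cl)[CH2:3][O:5][C:7](=O)[CH2:1]2)cc1`. C4 carries a phenyl ring, and that phenyl ring has an acetyl group in the para position. C9, the other carbon of the ring double bond, carries a chlorine atom. C3, next to C9, is a methylene group bonded to the ring oxygen O5. C1, next to C4, is a methylene group bonded to the carbonyl carbon C7. C7 also bears a carbonyl oxygen outside the ring, so O5 and C7 make up the ester link inside it. Going around, the ring has six atoms: C4, C9, C3, O5, C7 and C1. Beyond their ring bonds, C1 and C3 bear hydrogens alone.

The whole step as drawn is `CC(=O)c1ccc([C:4]2=[C:9](Cl)[CH2:3][O:5][C:7](=O)[CH2:1]2)cc1>>CC(=O)c1ccc([C:4]([C:9](Cl)=[CH2:3])=[CH2:1])cc1.O=[C:7]=[O:5]`. As drawn, from left to right, this step is a retro-hetero-Diels-Alder loss of carbon dioxide from a 3,6-dihydro-2-pyranone to a diene.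

Now read the two sides against each other. On the right stand the open-chain `[CH2:3]=[C:9](Cl)[C:4](=[CH2:1])c1ccc(C(C)=O)cc1` and `O=[C:7]=[O:5]`, and the ring is gone. Two bonds break. C1-C7 is a carbon-carbon bond, and when it breaks the methylene carbon C1 is cut from the carbonyl carbon. C3-O5 is a carbon-oxygen bond, and when it breaks the methylene carbon C3 is cut from the ring oxygen. No two atoms that stand apart on the left are joined on the right, so the rest of the change lies in bond orders between atoms already bonded. C1-C4 rises to a double bond, and C9-C3 rises to a double bond. C4-C9, the double bond of the ring, drops to a single bond. O5-C7 rises to a double bond, and with the carbonyl oxygen already on C7 this piece of the ring leaves as carbon dioxide.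

The acetyl group is attached to the phenyl ring, and none of its bonds changes. In the diene, C1 and C3 are the two methylene ends. The two inner carbons keep what they carried in the ring: C4 has the phenyl ring with its acetyl group, and C9 has the chlorine atom.

At B3LYP-D3(BJ)/def2-SVP in the gas phase: electronic energies, counted from the minimum at the reactant end of the path; a bond's progress is the share made of its change in Wiberg bond order between the path's two ends. This step's barrier is 43.0 kcal/mol and its reaction energy -1.8 kcal/mol. The saddle point has C1-C7 at 1.76 Å (bond order 0.62) and C3-O5 at 2.19 Å (bond order 0.28). There the two breaking bonds have come 53% of their way on the mean; in its class, 409 steps computed alike, the median is 53% and eight of ten lie between 50% and 56%: this step lies inside that span. Halved at the median of their reaction energies, -0.4 kcal/mol, these steps show a median of 53% at the saddle points of the half with the lower reaction energies and of 54% in the other half: within a point of each other: in this class the two halves do not part; this step is of the half with the lower reaction energies. Three classes computed alike, in the order of their median reaction energies, each with that median and with the median of how far the bonds have come at its saddle points: 67 steps of the kind a diimide reduction of an alkyne: -89.5 kcal/mol, 15%; 53 steps of the kind a [2+2] cycloaddition of a ketene with an alkene to a cyclobutanone: -28.4 kcal/mol, 41%; this step's own class, 409 steps: -0.4 kcal/mol, 53%. Of every 100 steps of this step's class 0 have the bond in C1-C7's place further along at the saddle point, 100 the one in C3-O5's place, and in 0 the two are level or no call can be made; in this step C3-O5 is the further along. A next step of this step's class has 3 points to allow for around the class's median: eight of ten or more of its steps keep within that.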